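Look at the board with me: `[CH3:4][OH:5].CC(C)(c1ccccn1)[CH:7]=[O:6]>>[CH2:4]=[O:5].CC(C)(c1ccccn1)[CH2:7][OH:6]`. The forecaster pictured both hydrogens crossing in one pass. The step drawn here, read from left to right, is an uncatalysed transfer of two hydrogens from an alcohol to a carbonyl group. Partner A is `[CH3:4][OH:5]`, which bears H4, H5, C4 and O5, and partner B is `CC(C)([CH:7]=[O:6])c1ccccn1`, which bears O6 and C7.

What can you read off the drawing alone? H4 moves from C4 to C7, and H5 moves from O5 to O6. H4-C7 and H5-O6 form, H4-C4 and O5-H5 break, C4-O5 rises to a double bond and C7-O6 drops to a single bond. The carbon next to C7 bears two methyl groups and a pyridine ring.

What would you make of that with only the structures in hand? The forecaster reasoned that H4 would travel as a hydride-like atom and H5 as a proton. It reasoned that charges would develop along the way and that nothing would stabilise them. The forecaster assumed that the pyridine nitrogen would stay out of the path. The forecaster reasoned that the two methyl groups would offer no electronic help at C7. The forecaster judged partner A to be a poor hydride donor and the step to be close to thermoneutral or mildly uphill.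

How high should the barrier be? The forecaster expected it in the upper part of the range for transfers of this kind.

And the transition state? The forecaster expected a roughly symmetric hydride transfer, with H4 between C4 and C7 and the new H4-C7 bond still stretched. It reasoned that the proton transfer would be the easier one, with O5-H5 stretched clearly beyond a normal hydroxyl bond. The forecaster concluded that a near-thermoneutral step with a symmetric hydride position would have a central transition state.

Now to the calculation. Energies are given in electronic energy with zero-point energy at ωB97M-V/def2-TZVP//B3LYP-D3(BJ)/def2-SVP in the gas phase, unless something else is named, and a barrier is counted from the complex of the two partners. Start with distortion, the price of reshaping each partner. The electronic distortion energy of partner A at B3LYP-D3(BJ)/def2-SVP in the gas phase, 45.2 kcal/mol, is larger than that of partner B, 16.7 kcal/mol. The balance with the interaction of the two comes next: the 45.2 kcal/mol of electronic energy to distort partner A, the 16.7 kcal/mol of electronic energy to distort partner B and the electronic interaction energy of -42.2 kcal/mol between them add up to the barrier of 19.7 kcal/mol in electronic energy above the separated molecules at B3LYP-D3(BJ)/def2-SVP in the gas phase. For the climb from the complex of the two partners, the calculation arrives at a barrier in electronic energy with zero-point energy above the complex of the two partners at ωB97M-V/def2-TZVP//B3LYP-D3(BJ)/def2-SVP in the gas phase that comes to 31.8 kcal/mol. The blind forecast of 36.0 kcal/mol for the barrier in electronic energy with zero-point energy above the complex of the two partners at ωB97M-V/def2-TZVP//B3LYP-D3(BJ)/def2-SVP in the gas phase lies 4.2 kcal/mol over the calculated value.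

What does the saddle point itself look like? It carries a single imaginary frequency of 1473i cm-1. Take the new bond to C7 now, where the optimised structure has H4-C7 at 1.33 Å at the transition state. The forecast of 1.38 Å for H4-C7 is 0.05 Å longer than the calculated value and counts as a hit. Move over to the hydroxyl group, and you find O5-H5 at 1.18 Å. The forecast of 1.20 Å for O5-H5 is 0.02 Å longer than the calculated value and counts as a hit. The remaining two bonds stand at H4-C4 at 1.34 Å and H5-O6 at 1.20 Å.

Now you need two more measures. Bond orders are Wiberg bond orders in the IAO basis and charges are IAO charges, at B3LYP-D3(BJ)/def2-SVP. How much charge has crossed between the partners? Partner A has given up 0.22 e of charge at the transition state, and partner B has taken up 0.22 e of charge at the transition state.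

How far has each bond come? Among the forming bonds, the bond order of H4-C7 at the transition state, 0.47, and that of H5-O6, 0.43, are about the same. Among the breaking bonds, the bond order of H4-C4 at the transition state, 0.46, and that of O5-H5, 0.44, are about the same. The two carbon-oxygen bonds of the ring-free core show a bond order of 1.33 for C4-O5 at the transition state and a bond order of 1.31 for C7-O6. On average the four forming and breaking bonds stand at 50% of their change in bond order. The blind forecast that the transition state would be central holds: the transition state is central.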